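Exam question: what is the barrier of the step below, and how far does that number depend on the kind of energy in which it is quoted?

In `c1ccc([C:7]#[N+:3][N-:5][C:9](C2CCC2)=[CH2:4])cc1>>c1ccc([C:7]2=[N:3][N:5]=[C:9](C3CCC3)[CH2:4]2)cc1`, the phenyl ring stands on C7, which is triply bonded to N3. N3 bears the formal positive charge and N5 the formal negative charge. N5 is bonded to C9, which carries a cyclobutyl ring and is doubly bonded to the methylene end C4. The open chain thus runs C7, N3, N5, C9, C4, with the phenyl-bearing carbon at one end and the methylene carbon at the other. C7-C4 is the new bond. C9-C4 drops to a single bond, and N5-C9 rises to a double bond. C7-N3 is drawn triple on the left and double on the right. The product has a ring of five atoms, C7, N3, N5, C9 and C4, and the formal charges are gone.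

The step drawn here, read from left to right, is a 1,5-electrocyclisation of an N-vinyl nitrile imine.

How high is the saddle point between these two structures? And how far does that height move as each further term comes in?

Energies are given in electronic energy at ωB97M-V/def2-TZVP//B3LYP-D3(BJ)/def2-SVP in the gas phase, unless something else is named, and a barrier is counted from the reactant at its lowest located minimum. For this step the calculation finds a barrier in electronic energy above the reactant at its lowest located minimum at ωB97M-V/def2-TZVP//B3LYP-D3(BJ)/def2-SVP in the gas phase that comes to 13.5 kcal/mol.

Zero-point energy is the energy of vibration that a molecule retains in its lowest vibrational state. With zero-point energy included, the step shows a barrier in electronic energy with zero-point energy above the reactant at its lowest located minimum at ωB97M-V/def2-TZVP//B3LYP-D3(BJ)/def2-SVP in the gas phase that comes to 12.8 kcal/mol. Seen as a shift, going from electronic energy to electronic energy with zero-point energy at B3LYP-D3(BJ)/def2-SVP in the gas phase moves the barrier, counted from the reactant at its lowest located minimum, by 0.7 kcal/mol, which counts as about the same.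

Enthalpy is the next kind of energy, and here the step has a barrier in enthalpy above the reactant at its lowest located minimum at ωB97M-V/def2-TZVP//B3LYP-D3(BJ)/def2-SVP in the gas phase that comes to 12.2 kcal/mol. As a shift, going from electronic energy to enthalpy at B3LYP-D3(BJ)/def2-SVP in the gas phase lowers the barrier, counted from the reactant at its lowest located minimum, by 1.3 kcal/mol.

What does free energy make of the same saddle point? In the harmonic treatment the step has a barrier in free energy (harmonic, 1 atm) above the reactant at its lowest located minimum at ωB97M-V/def2-TZVP//B3LYP-D3(BJ)/def2-SVP in the gas phase that comes to 14.2 kcal/mol. As a shift, going from electronic energy to free energy (harmonic, 1 atm) at B3LYP-D3(BJ)/def2-SVP in the gas phase moves the barrier, counted from the reactant at its lowest located minimum, by 0.7 kcal/mol, which counts as about the same.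

How much hangs on the treatment of the low modes? Taking them after Grimme, the calculation arrives at a barrier in free energy (low modes after Grimme, 1 atm) above the reactant at its lowest located minimum at ωB97M-V/def2-TZVP//B3LYP-D3(BJ)/def2-SVP in the gas phase that comes to 13.7 kcal/mol. As a shift, going from electronic energy to free energy (low modes after Grimme, 1 atm) at B3LYP-D3(BJ)/def2-SVP in the gas phase moves the barrier, counted from the reactant at its lowest located minimum, by 0.2 kcal/mol, which counts as about the same.

What remains is the standard state. On moving to the other standard state, the harmonic treatment brings a barrier in free energy (harmonic, 1 M) above the reactant at its lowest located minimum at ωB97M-V/def2-TZVP//B3LYP-D3(BJ)/def2-SVP in the gas phase that comes to 14.2 kcal/mol. The low modes after Grimme bring a barrier in free energy (low modes after Grimme, 1 M) above the reactant at its lowest located minimum at ωB97M-V/def2-TZVP//B3LYP-D3(BJ)/def2-SVP in the gas phase that comes to 13.7 kcal/mol there.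

Where does the step lead? The step has a reaction energy in electronic energy between the minima at the two ends of the path at ωB97M-V/def2-TZVP//B3LYP-D3(BJ)/def2-SVP in the gas phase that comes to -51.1 kcal/mol. The calculation gives a reaction energy in electronic energy between the minima at the two ends of the path at B3LYP-D3(BJ)/def2-SVP in the gas phase that comes to -39.7 kcal/mol.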